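`[RhH2+:6]<-1<-2(<-[CH:4](=[CH2:8]1)C[O:7]c1cccc(NC(=O)Nc3ccccc3)c1)(<-[P:5](C)(c1ccccc1[P:3]2(C)C)C)<-[OH:2]C`

Next to Rh6 sit hydride H6, a second hydride and the terminal alkene C4-C8, whose C4 carries a methylene, then ether oxygen O7, then a benzene ring with a urea on it. Here is the step: `[RhH2+:6]<-1<-2(<-[CH:4](=[CH2:8]1)C[O:7]c1cccc(NC(=O)Nc3ccccc3)c1)(<-[P:5](C)(c1ccccc1[P:3]2(C)C)C)<-[OH:2]C>>[RhH+:6]<-1(<-[OH:2]C)([C@H:4]([CH3:8])C[O:7]c2cc(ccc2)NC(=O)Nc2ccccc2)<-[P:3](c2c(cccc2)[P:5]1(C)C)(C)C`. The ligands of Rh6 at the start include bis(dimethylphosphino)benzene and methanol. The step is an insertion of an alkene into one rhodium-hydrogen bond of a cationic dihydride. The alkene starts lined up with the bond from Rh6 to H6, so no turn is in the barrier. The origin of the energies and coordinates is the neural network potential OrbMol v2. The whole bears a single positive charge in all, with no counterion.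

The forecast came first, made from the kind of step, the drawing and a short note on the start, with no number in view. The forecaster took the metal as cationic and electron-poor, and the note promised little reorganization, while the rigid chelate with its methyl groups added little resistance and its strong donation supported the metal through the change. The polarized hydride and the activated alkene, the forecaster reasoned, would let H6 slide onto terminal C8 over a low barrier, through an early to intermediate saddle point with H6 only partway across. Delivery to C8 left the metal on the substituted C4, a crowded secondary alkyl, and the aryloxymethyl group beside it was judged to alter the metal-carbon bond only a little. Trading a metal-hydrogen bond and a pi bond for a carbon-hydrogen bond and a metal-carbon bond looked favorable, yet the metal ended formally unsaturated. Methanol stayed on, a new methyl agostic contact from C8 could partly fill the open site, and O7 offered little help through a strained chelate. With some driving force lost to crowding and unsaturation, the forecaster settled on moderate exothermicity.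

Start with the bonds at the metal. C8-H6 forms while Rh6-H6 and Rh6-C8 turn into an agostic contact. At the saddle point Rh6-H6 is 1.62 Å; it is 1.58 Å at the start and 1.84 Å at the end. For Rh6-H6 at the saddle point the guess was 1.68 Å, 0.06 Å too long. Rh6-C8 is 2.26 Å at the start, 2.24 Å at the transition state and 2.31 Å at the end. At the saddle point Rh6-C4 is 2.16 Å, at the end 2.08 Å. At the start C4-C8 is 1.38 Å, at the saddle point 1.42 Å, at the end 1.49 Å. C8-H6 is 1.19 Å at the end. It is not drawn, but at the end H6 and C8 are still held by Rh6, an agostic contact. No length is given for C8-H6 in the transition state, where the method is less sure. Now look at the chelate. At the start Rh6-P5 is 2.36 Å, at the saddle point 2.32 Å, at the end 2.23 Å. Rh6-P3 is 2.25 Å at the start, 2.28 Å in the transition state and 2.33 Å at the end. Out on the arm, the methanol hydrogen H2 faces ether oxygen O7. H2···O7 keeps the value 1.9 Å from start to end. The urea and its phenyl ring take no part in the bonds that change.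

OrbMol v2 was fitted to ωB97M-V/def2-TZVPD; a small network trained at that level on like steps corrected the electronic energies. Now to the energy profile. Counting starts at the first minimum, with gas-phase electronic energy. The step has a 3.1 kcal/mol barrier. The barrier is that of a single initial conformer. The second minimum sits 1.9 kcal/mol below the first. The profile then gives 5.0 kcal/mol for the reverse step. The guess for the barrier, 6.0 kcal/mol, turned out 2.9 kcal/mol too high. The guess for end minus start, -9.0 kcal/mol, ended up 7.1 kcal/mol too low. Keep the limits of the work in mind. Zero-point energy is missing from the electronic energies, while a hydrogen moves in this step. Forms with the ligands rearranged were not computed. Only this step of the cycle was calculated.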